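I read the drawing: `[H]/N=[C:7](\[C:2](=O)O)[C:4](C(C)C)=[CH2:6]>>CC(C)[C:4]([CH2:6][C:2](=O)O)=[C:7]=N`. On the left, C7 carries the nitrogen as an imine and also the carboxyl carbon C2. Next to C7 sits C4, which bears the isopropyl group and a double bond to the methylene end C6. On the right, C2 sits on C6. C7 now has double bonds to C4 and to nitrogen. The isopropyl group stays on C4. The nitrogen stays on C7.

I name the changes. C2-C6 forms. C2-C7 breaks. C7-C4 rises to a double bond. C4-C6 drops to a single bond. The carboxyl carbon C2 moves from C7 to C6, with C4 between them. C2, C7, C4 and C6 are the four atoms of the ring at the transition state.

What should I expect from the structures alone? The forecaster reasoned that one bond to C2 would be lost and the other gained through a single transition state, with no intermediate. It thought a thermal shift of a carbon group across a three-carbon unit would be intrinsically difficult. It argued that the orbital match for the passage would be poor. The forecaster judged that the carboxyl group and the nitrogen would ease the cost only in part. It expected the product to be worse off than the reactant. That cost should push the transition state toward the product side, which would make it late. The forecaster reasoned that the old bond C2-C7 would have to loosen to free the migrating carbon. It expected C2-C7 to change before C2-C6.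

Now I turn to the calculation. Before any number I fix the terms: the level is B3LYP-D3(BJ)/def2-SVP in the gas phase and the energies are given in electronic energy, unless something else is named; a barrier is counted from the minimum at the reactant end of the path. For the bonds I add one more term: the bond orders are of Wiberg's kind, in the IAO basis.

How many stages does the path have? The blind forecast that the path would run in one stage holds: the path runs in one stage.

I watch C2-C6 and C2-C7 now. 49% into the stretch of the path in which the bonds change, the electronic energy at B3LYP-D3(BJ)/def2-SVP in the gas phase stands at 85.1 kcal/mol above the minimum at the reactant end of the path; C2-C6 is 1.85 Å long (bond order 0.48), C2-C7 is 1.70 Å long (0.67).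

Where does the transition state lie? The transition state lies at 54% of the stretch of the path in which the bonds change. The blind forecast that the transition state would be late does not hold: judged by how far the bond changes have come at the transition state, 49% on average (under 40% early, over 60% late), the transition state is central; the per cent of the stretch says where it lies on the way, which is another measure.

Do C2-C6 and C2-C7 change one after the other? The blind forecast that C2-C7 would change before C2-C6 along the path has the numbers leaning against it: the bond orders put C2-C6 ahead, though not by enough on every measure for a firm call.

How high is the climb? The climb comes out as an 86.1 kcal/mol barrier in electronic energy above the minimum at the reactant end of the path at ωB97M-V/def2-TZVP//B3LYP-D3(BJ)/def2-SVP in the gas phase. The path itself has an 86.5 kcal/mol barrier in electronic energy above the minimum at the reactant end of the path at B3LYP-D3(BJ)/def2-SVP in the gas phase. The blind forecast of 47.0 kcal/mol for the barrier in electronic energy above the minimum at the reactant end of the path at B3LYP-D3(BJ)/def2-SVP in the gas phase was 39.5 kcal/mol too low.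

I keep my eye on C2-C7 on the other side of the top. 96% into the stretch of the path in which the bonds change, the electronic energy at B3LYP-D3(BJ)/def2-SVP in the gas phase stands at 43.7 kcal/mol above the minimum at the reactant end of the path; C2-C6 is 1.55 Å long (bond order 0.94), C2-C7 is 2.12 Å long (0.12). At 96% of that stretch the path is not yet at its end: the energy there lies 39.0 kcal/mol above the minimum at the product end of the path. The calculation gives a 4.7 kcal/mol reaction energy in electronic energy between the minima at the two ends of the path at B3LYP-D3(BJ)/def2-SVP in the gas phase.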